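The ring of reacting atoms at the saddle point of `c1ccc([N-:9][N+:4]#[CH:6])cc1.C[C:5]#[C:1]C=O>>C[c:5]1[n:9](-c2ccccc2)[n:4][cH:6][c:1]1C=O` has five members: C6, N4, N9, C5 and C1. The step drawn here, read from left to right, is a 1,3-dipolar cycloaddition of a nitrile imine to an alkyne.

Which atoms does each molecule bring? N9, N4 and C6 form the chain of the first molecule, with the phenyl ring on N9 and a hydrogen on C6. C5 and C1 are the two ends of the triple bond of the second molecule, with the methyl group on C5 and the aldehyde group on C1.

Which bonds are new? Two bonds form, C6-C1 and N9-C5, and they close the ring of the product. C1 keeps its aldehyde group there, C5 its methyl group and N9 its phenyl ring.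

How high is the saddle point, and how far does its number differ from level to level? The saddle point and the minima on both sides were optimised at B3LYP-D3(BJ)/def2-SVP; every other level in this text is a single point on those geometries. The setting, unless another is named: electronic energy, B3LYP-D3(BJ)/def2-SVP, the gas phase, with a barrier measured from the separated molecules. The calculation finds a barrier of 2.8 kcal/mol in electronic energy above the separated molecules at B3LYP-D3(BJ)/def2-SVP in the gas phase. For the whole step there is a -112.1 kcal/mol reaction energy in electronic energy between the separate, relaxed molecules of the two sides at B3LYP-D3(BJ)/def2-SVP in the gas phase.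

What is left when the dispersion term is taken out? On those geometries the calculation yields a barrier of 10.2 kcal/mol in electronic energy above the separated molecules at B3LYP/def2-SVP//B3LYP-D3(BJ)/def2-SVP in the gas phase. At B3LYP-D3(BJ)/def2-SVP, in electronic energy, the D3(BJ) dispersion term lowers the barrier, counted from the separated molecules, by 7.4 kcal/mol. Its counterpart for the whole step is a -103.9 kcal/mol reaction energy in electronic energy between the separate, relaxed molecules of the two sides at B3LYP/def2-SVP//B3LYP-D3(BJ)/def2-SVP in the gas phase.

What does a second functional give on the same basis set? Here the step has a barrier of 2.3 kcal/mol in electronic energy above the separated molecules at PBE0-D3(BJ)/def2-SVP//B3LYP-D3(BJ)/def2-SVP in the gas phase. The two sides are separated by a -122.5 kcal/mol reaction energy in electronic energy between the separate, relaxed molecules of the two sides at PBE0-D3(BJ)/def2-SVP//B3LYP-D3(BJ)/def2-SVP in the gas phase. Set against B3LYP-D3(BJ)/def2-SVP, PBE0-D3(BJ)/def2-SVP//B3LYP-D3(BJ)/def2-SVP moves the barrier, counted from the separated molecules, by 0.5 kcal/mol: the two values count as about the same; both barriers are in electronic energy in the gas phase.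

And that functional on a larger basis set? On those geometries the step comes to a barrier of 3.6 kcal/mol in electronic energy above the separated molecules at PBE0-D3(BJ)/def2-TZVP//B3LYP-D3(BJ)/def2-SVP in the gas phase. Beside it stands a -115.8 kcal/mol reaction energy in electronic energy between the separate, relaxed molecules of the two sides at PBE0-D3(BJ)/def2-TZVP//B3LYP-D3(BJ)/def2-SVP in the gas phase. Set against B3LYP-D3(BJ)/def2-SVP, PBE0-D3(BJ)/def2-TZVP//B3LYP-D3(BJ)/def2-SVP moves the barrier, counted from the separated molecules, by 0.8 kcal/mol: the two values count as about the same; both barriers are in electronic energy in the gas phase.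

What remains is a third functional on that larger basis set. On the same geometries it gives a barrier of 7.4 kcal/mol in electronic energy above the separated molecules at ωB97X-D/def2-TZVP//B3LYP-D3(BJ)/def2-SVP in the gas phase. For the two sides it gives a -113.3 kcal/mol reaction energy in electronic energy between the separate, relaxed molecules of the two sides at ωB97X-D/def2-TZVP//B3LYP-D3(BJ)/def2-SVP in the gas phase. Set against B3LYP-D3(BJ)/def2-SVP, ωB97X-D/def2-TZVP//B3LYP-D3(BJ)/def2-SVP raises the barrier, counted from the separated molecules, by 4.6 kcal/mol; both barriers are in electronic energy in the gas phase.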